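Question: how does the methoxy group of `COCN=C=N` travel from the methylene carbon to the cumulene carbon, how high is the climb, and where on the path does the saddle point lie?

Start with the drawn structures. In the labelled reactant `C[O:2][CH2:6][N:8]=[C:4]=N`, O2 carries a methyl group and is bonded to the methylene carbon C6. C6 is bonded to N8, and N8 is doubly bonded to C4, the middle carbon of the cumulene unit, whose other neighbour is a terminal nitrogen bearing one hydrogen. In the product `[H]/N=[C:4](/[N:8]=[CH2:6])[O:2]C`, the methoxy oxygen sits on C4, and C6 is a terminal methylene group doubly bonded to N8. Reading one drawing against the other, O2-C4 forms and C6-O2 breaks. N8-C4 drops to a single bond, and C6-N8 rises to a double bond. The reacting atoms O2, C6, N8 and C4 close a ring of four atoms at the transition state.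

What would one say from the structures alone? The forecaster reasoned that stretching the bond between the methylene carbon and the oxygen would put positive charge on C6. It reasoned that the lone pair of N8 and the neighbouring pi system could spread that charge. The forecaster thought that C4 would become a good place for the oxygen to land only once the new double bond to C6 had begun to develop. It therefore expected the breaking of C6-O2 to come before the making of O2-C4. The forecaster pictured an ion-pair-like region behind the saddle point, so that the path would run in two stages over one saddle. For the height, the forecaster argued that a four-centre shift with nothing around it to steady separated charge should be costly, and that the spreading of charge at C6 should take something off that cost. The forecaster judged that the two sides should lie close in energy, so that the saddle point should be central.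

Now the calculation. Two conventions are needed: energies are given in electronic energy at B3LYP-D3(BJ)/def2-SVP in the gas phase, unless something else is named, and a barrier is counted from the minimum at the reactant end of the path, and by bond order is meant the Wiberg bond order in the IAO basis, by charge the IAO charge.

Look at the two bonds to oxygen near the reactant end: at 5% of the stretch of the path in which the bonds change the electronic energy at B3LYP-D3(BJ)/def2-SVP in the gas phase is 22.1 kcal/mol above the minimum at the reactant end of the path, with O2-C4 at 2.10 Å (bond order 0.08), C6-O2 at 1.45 Å (0.92). The next thing to ask is where the top is, and the transition state comes at 53% of the stretch of the path in which the bonds change. The climb to that top is a barrier in electronic energy above the minimum at the reactant end of the path at B3LYP-D3(BJ)/def2-SVP in the gas phase that comes to 53.5 kcal/mol. A second level on the same geometries finds a barrier in electronic energy above the minimum at the reactant end of the path at ωB97M-V/def2-TZVP//B3LYP-D3(BJ)/def2-SVP in the gas phase that comes to 53.8 kcal/mol. On the height, the blind forecast of 35.0 kcal/mol for the barrier in electronic energy above the minimum at the reactant end of the path at B3LYP-D3(BJ)/def2-SVP in the gas phase lies 18.5 kcal/mol under the calculated value.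

Beyond the top, look at the same pair of bonds again: at 73% of the stretch of the path in which the bonds change the electronic energy at B3LYP-D3(BJ)/def2-SVP in the gas phase is 45.1 kcal/mol above the minimum at the reactant end of the path, with O2-C4 at 1.56 Å (bond order 0.78), C6-O2 at 2.04 Å (0.20).

How are the two bond changes timed? O2-C4 reaches half of its change at 48% of the stretch of the path in which the bonds change, and C6-O2 reaches half of its change at 53% of that stretch. The sequence: the blind forecast that C6-O2 would change before O2-C4 along the path stays open: the calculation does not settle it. The forecast that the path would run in two stages does not hold: the path has a single stage. As to the place of the saddle point, the forecast that the transition state would be central holds: judged by how far the bond changes have come, the transition state is central.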